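Come to the board and look at what the forecaster saw: `CS[C:2](=[S:1])[O:5][C@H:3](C=O)[CH2:7]c1ccco1>>CS[C:2]([SH:1])=[O:5].O=C/[CH:3]=[CH:7]\c1ccco1`. The forecaster pictured one cyclic motion: S1 would reach back for H7 on C7, while C3-O5 would stretch and finally break. The step drawn here, read from left to right, is a Chugaev elimination. Now read the drawing with me. C7 carries H7 and the furan ring, and C3 carries O5 and the aldehyde. O5 is joined to C2, which also bears S1 and the methylthio group. Which bonds change? H7-S1 forms, while H7-C7 and C3-O5 break. Across the arrow, C7-C3 rises to a double bond, O5-C2 rises to a double bond, and C2-S1 drops to a single bond.

What should the substituents do to the barrier? The furan ring on C7 should spread out the partial negative character as H7 moves over to sulfur. The new alkene should also gain conjugation with the furan ring and the aldehyde. The forecaster reasoned that these effects would lower the barrier. The aldehyde on C3 was thought to resist the partial cationic character at that carbon. The forecaster concluded that the balance would leave the barrier somewhat below that of an unactivated case.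

And the geometry? The forecaster assumed a fairly synchronous transfer. It expected C3-O5 to be stretched and H7-C7 to be extended, with H7 on its way to S1. Neither change should be far advanced or barely begun, so the transition state should sit in the middle of the path.

You now leave the forecaster and open the calculation. Here is the ground we stand on: what follows is electronic energy at ωB97M-V/def2-TZVP on geometries from B3LYP-D3(BJ)/def2-SVP in the gas phase, with each barrier counted from the reactant at its lowest located minimum, wherever nothing else is named. What do the two ends of the step cost you? The calculation arrives at a reaction energy that comes to 9.0 kcal/mol in electronic energy between the separate, relaxed molecules of the two sides at ωB97M-V/def2-TZVP//B3LYP-D3(BJ)/def2-SVP in the gas phase. And how high is the climb to the saddle point? The computed answer is a barrier that comes to 45.7 kcal/mol in electronic energy above the reactant at its lowest located minimum at ωB97M-V/def2-TZVP//B3LYP-D3(BJ)/def2-SVP in the gas phase. The blind forecast of 31.0 kcal/mol for the barrier in electronic energy above the reactant at its lowest located minimum at ωB97M-V/def2-TZVP//B3LYP-D3(BJ)/def2-SVP in the gas phase turned out 14.7 kcal/mol too low.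

Let us look inside the transition state. Its reacting atoms form a ring of six atoms: S1, C2, O5, C3, C7 and H7. Along the path the bonds change in one stage. Take the carbon that gives up its hydrogen. For this bond you find an H7-C7 distance of 1.10 Å at the reactant end of the path, and the saddle point has an H7-C7 distance of 1.24 Å at the transition state. The forecast of 1.35 Å for H7-C7 turned out 0.11 Å too long.

Next, look at the other carbon. The optimised structures show a C3-O5 distance of 1.43 Å at the reactant end of the path and a C3-O5 distance of 2.00 Å at the transition state. Regarding this bond, the forecast of 2.05 Å for C3-O5 turned out 0.05 Å too long, which counts as a hit.

Where is the hydrogen going? On the sulfur side you read an H7-S1 distance of 1.80 Å, and the path ends with an H7-S1 distance of 1.35 Å at the product end of the path. How do the four atoms around the new double bond line up? The saddle point has an angle H7-C7-C3-O5 of -27° at the transition state.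

What motion carries the molecule across? The saddle point has a single imaginary frequency of 589i cm-1. Within that motion, H7-S1 makes up 50% of the stretching of the three forming and breaking bonds in the imaginary mode, and C3-O5 makes up 14% of the stretching of the three forming and breaking bonds in the imaginary mode.

How far have the bonds come? You need one definition for that: by bond order is meant the Wiberg bond order in the IAO basis, by charge the IAO charge, at B3LYP-D3(BJ)/def2-SVP. At the saddle point the calculation shows a bond order of 0.32 for H7-S1 at the transition state, a bond order of 0.57 for H7-C7 and a bond order of 0.36 for C3-O5. Turn those into progress. H7-S1 has covered 33% of the way to its product bond order, H7-C7 has covered 38% of the way to its product bond order, and C3-O5 has covered 60% of the way to its product bond order. C3-O5 is further along than H7-S1 at the transition state. Compare the carbon-oxygen bond with the carbon-hydrogen bond as well: at the transition state, C3-O5 is further along than H7-C7. By this measure, the step is less synchronous than the forecaster assumed. On average the three forming and breaking bonds stand at 44% of their change in bond order at the transition state. The calculation also gives a synchronicity of 0.81 at the transition state.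

What about the other bonds in the ring? The saddle point has a bond order of 1.24 for C7-C3 at the transition state, a bond order of 1.46 for O5-C2 and a bond order of 1.31 for C2-S1. And the oxygen that leaves C3? On O5 you see a charge of -0.31 e on O5 at the reactant end of the path and a charge of -0.40 e on O5 at the transition state.

Where, then, does the transition state sit along the path? The blind forecast that the transition state would be central holds: the transition state is central.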